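Exam question: for the step `c1(-c2ccccc2)n(/c(=N/C(c2ccccc2)=O)sc1)C[C:1]#[CH:6].C1(CCCCC1)[N:3]=[N+:2]=[N-:5]>>[n:3]1([cH:6][c:1](Cn2/c(scc2-c2ccccc2)=N/C(c2ccccc2)=O)[n:5][n:2]1)C1CCCCC1`, how high is the barrier and how long are the forming bonds at the saddle point?

The substrate has a five-membered ring of sulfur, nitrogen and three carbons. That ring bears a phenyl group and an exocyclic nitrogen carrying a benzoyl group. Its ring nitrogen carries a methylene group bonded to the alkyne: C1 is the inner alkyne carbon, and C6 is the terminal carbon with its hydrogen. In the cyclohexyl azide, N3 is bonded to the cyclohexyl ring, N2 is the central nitrogen and N5 is the terminal one. The two new bonds are C6-N3 and C1-N5. The product carries a new five-membered ring of three nitrogens and two carbons.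

The reaction is a cycloaddition of an azide to a terminal alkyne that gives the 1,4-triazole.

The forecaster saw the structures, the bonds that change, the method and what was asked, and no number. The forecaster judged the alkyne essentially unactivated, with a methylene group between it and the conjugated unit. It reasoned that this unit could exert only a weak inductive pull on C1 and C6. The forecaster expected the step to resemble the parent reaction of an alkyl azide with a simple terminal alkyne. It expected distortion of both partners to supply the bulk of the barrier. It reasoned that neither partner was strongly polarised, and it expected orbital interaction to recover little. The forecaster thought N5 unhindered and expected it to approach closely despite meeting the substituted carbon C1. The forecaster reasoned that N3 should be less free to approach with its secondary cyclohexyl group, despite a partner C6 with only hydrogen. The forecaster concluded that C1-N5 should be slightly shorter and C6-N3 slightly longer.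

Geometries and energies were obtained with a neural network potential, OrbMol v2. The potential was fitted to ωB97M-V with def2-TZVPD. Energies and geometries both include a correction from a small network trained on similar steps at the potential's target DFT level. On the energies, barriers are counted from the partners' complex, in gas-phase electronic energy. Throughout, GFN2-xTB provided both the charges and the Wiberg bond orders.

The computation yields an activation barrier of 26.9 kcal/mol. The blind guess of 22.0 kcal/mol for the barrier came out 4.9 kcal/mol too low. The step also carries a -68.7 kcal/mol reaction energy from one end of the path to the other. The barrier counts from a single conformer and arrangement of the partners, and a lower one may exist.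

The new ring shows C6-N3 measuring 1.34 Å in the path's last minimum and C1-N5 at 1.36 Å at the end of the path. The alkyne and azide bonds show a C6-C1 bond order of 2.57 in the transition state, an N3-N2 bond order of 1.46 and an N2-N5 bond order of 2.11. The forming bonds show a C6-N3 bond order of 0.29 and a C1-N5 bond order of 0.25.

The optimised geometry has C6-N3 measuring 2.07 Å at the saddle. The guess of 2.20 Å for C6-N3 came out 0.13 Å too long. The other new bond appears with a C1-N5 separation of 2.22 Å at the saddle. The forecast of 2.10 Å for C1-N5 came out 0.12 Å too short.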